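We begin with the ring in which the bonds change: at the saddle point of the step `Fc1cccc(/[CH:3]=[CH:8]/[CH2:2][S:7][C:5]#[N:1])c1>>Fc1cccc([C@@H:3]([N:1]=[C:5]=[S:7])[CH:8]=[CH2:2])c1` the reacting atoms form a ring of six atoms. Let us walk around it on the board, reading the left-hand structure. C3 carries the fluorinated benzene ring and is joined by a double bond to C8. From C8 a single bond runs to the methylene carbon C2, and C2 is bonded to S7. S7 carries the cyano group, whose carbon is C5 and whose nitrogen is N1. So we have an open chain with C3 at one end and N1 at the other.

Now the right-hand structure. N1-C3 forms, which joins the two ends of that chain, and S7-C2 breaks. The drawing asks for more. C8-C3 drops to a single bond, C2-C8 rises to a double bond, and C5-S7 rises to a double bond. N1-C5 is a triple bond on the left and a double bond on the right. C3 ends up carrying nitrogen, the fluorinated benzene ring, a hydrogen and the vinyl group.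

The step drawn here, read from left to right, is a [3,3]-sigmatropic rearrangement of an allylic cyanate or thiocyanate to an isocyanate or isothiocyanate.

The saddle point and the minima on both sides are optimised at B3LYP-D3(BJ)/def2-SVP, and every other level we discuss is a single point on those structures. What, then, does each of the other levels do to the barrier? And how high is the barrier at each of them? The level here is B3LYP-D3(BJ)/def2-SVP in the gas phase and the kind of energy electronic energy, save where another is named; a barrier is measured from the reactant at its lowest located minimum.

We take the levels one functional after another, and one basis set after another within each functional. We open with the two other levels that carry the geometry's functional: from B3LYP-D3(BJ)/def2-SVP to B3LYP/6-31G(d)//B3LYP-D3(BJ)/def2-SVP the barrier, counted from the reactant at its lowest located minimum, rises by 1.4 kcal/mol (this shift includes the effect of dropping the dispersion correction); both barriers are in electronic energy in the gas phase. Next on the board, from B3LYP-D3(BJ)/def2-SVP to B3LYP-D3(BJ)/def2-TZVP//B3LYP-D3(BJ)/def2-SVP the barrier, counted from the reactant at its lowest located minimum, moves by 0.7 kcal/mol, which counts as about the same; both barriers are in electronic energy in the gas phase. Now we turn to a second functional, on its first basis set: from B3LYP-D3(BJ)/def2-SVP to PBE0-D3(BJ)/def2-SVP//B3LYP-D3(BJ)/def2-SVP the barrier, counted from the reactant at its lowest located minimum, rises by 3.5 kcal/mol; both barriers are in electronic energy in the gas phase. With that functional on its other basis set, from B3LYP-D3(BJ)/def2-SVP to PBE0-D3(BJ)/def2-TZVP//B3LYP-D3(BJ)/def2-SVP the barrier, counted from the reactant at its lowest located minimum, rises by 4.6 kcal/mol; both barriers are in electronic energy in the gas phase. A third functional closes the round: from B3LYP-D3(BJ)/def2-SVP to ωB97X-D/def2-TZVP//B3LYP-D3(BJ)/def2-SVP the barrier, counted from the reactant at its lowest located minimum, rises by 8.5 kcal/mol; both barriers are in electronic energy in the gas phase.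

Now the barriers themselves, in the order of levels we have just used. With the saddle point and the minima on both sides kept as optimised at B3LYP-D3(BJ)/def2-SVP, the barrier in electronic energy above the reactant at its lowest located minimum in the gas phase comes to 18.2 kcal/mol at B3LYP-D3(BJ)/def2-SVP, 19.6 kcal/mol at B3LYP/6-31G(d), 18.9 kcal/mol at B3LYP-D3(BJ)/def2-TZVP, 21.7 kcal/mol at PBE0-D3(BJ)/def2-SVP, 22.8 kcal/mol at PBE0-D3(BJ)/def2-TZVP and 26.7 kcal/mol at ωB97X-D/def2-TZVP.

What about the whole passage from `N#CSC/C=C/c1cccc(F)c1` to `C=C[C@H](N=C=S)c1cccc(F)c1`? We write a fresh column on the board for it. At the head of the column goes a -5.9 kcal/mol reaction energy at B3LYP-D3(BJ)/def2-SVP in the gas phase, in electronic energy, between the reactant and the product, each at its lowest located minimum. Under it we put a -3.6 kcal/mol reaction energy at B3LYP/6-31G(d)//B3LYP-D3(BJ)/def2-SVP in the gas phase, in electronic energy, between the reactant and the product, each at its lowest located minimum. Then comes a -1.4 kcal/mol reaction energy at B3LYP-D3(BJ)/def2-TZVP//B3LYP-D3(BJ)/def2-SVP in the gas phase, in electronic energy, between the reactant and the product, each at its lowest located minimum. The column continues with a -7.2 kcal/mol reaction energy at PBE0-D3(BJ)/def2-SVP//B3LYP-D3(BJ)/def2-SVP in the gas phase, in electronic energy, between the reactant and the product, each at its lowest located minimum. Beneath that we write a -2.4 kcal/mol reaction energy at PBE0-D3(BJ)/def2-TZVP//B3LYP-D3(BJ)/def2-SVP in the gas phase, in electronic energy, between the reactant and the product, each at its lowest located minimum. It closes with a -2.0 kcal/mol reaction energy at ωB97X-D/def2-TZVP//B3LYP-D3(BJ)/def2-SVP in the gas phase, in electronic energy, between the reactant and the product, each at its lowest located minimum.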